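Start with the two ring ketones as drawn, `O=C1CCC[CH:7]=[C:8]1Cl` and `C[C:8]1=[CH:7]CCCC1=O`. Each is a six-membered ring with a carbon-carbon double bond between C7 and C8, and C8 is bonded directly to the ketone carbon. C7 carries one hydrogen and C8 carries none. Three methylene groups close the ring, and no bond changes there. The one difference is the group on C8: chlorine in the chloro member, methyl in the methyl member.

The partner in both reactions is the carbonyl oxide `[CH2:9]=[O+:2][O-:3]`. Two bonds form: C9-C8 from its carbon and O3-C7 from its end oxygen. C9-O2 drops to a single bond, and C8-C7 does too. The varied group therefore sits right on an atom that gains a bond, and C8 ends up bonded to four atoms other than hydrogen.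

The forecaster reasoned that the end oxygen of the carbonyl oxide would attack C7 as an electrophilic site. The forecaster thought a chloro group on C8 would pull electrons out of the ring system and make C7 a better target. It reasoned that a methyl group would do the opposite and push electrons in. The forecaster expected the chloro member to have the lower barrier, and it guessed a definite size for the gap.

What follows is electronic energy at ωB97M-V/def2-TZVP on geometries from B3LYP-D3(BJ)/def2-SVP in the gas phase wherever nothing else is named, with each barrier counted from the separated molecules. The blind forecast that the chloro member would have the lower barrier holds: the barrier in electronic energy above the separated molecules at ωB97M-V/def2-TZVP//B3LYP-D3(BJ)/def2-SVP in the gas phase for the chloro member, -5.5 kcal/mol, is lower than that for the methyl member, -4.4 kcal/mol. As for the size of the effect, the blind forecast of 2.5 kcal/mol for the gap by which the chloro member would lie below the other, both barriers taken in electronic energy above the separated molecules at ωB97M-V/def2-TZVP//B3LYP-D3(BJ)/def2-SVP in the gas phase, came out 1.4 kcal/mol too large, which counts as a hit. With chlorine on C8 in place of the methyl group, the barrier in electronic energy above the separated molecules at ωB97M-V/def2-TZVP//B3LYP-D3(BJ)/def2-SVP in the gas phase of the chloro member lies 1.1 kcal/mol below that of the methyl member.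

Now for the two transition states, both of endo shape. Bond orders are Wiberg bond orders in the IAO basis and charges are IAO charges, at B3LYP-D3(BJ)/def2-SVP. The varied group stands on C8, at one end of the new C9-C8 bond, and the other new bond is O3-C7. How evenly do these two bonds change? The synchronicity at the transition state of the chloro member, 0.88, is smaller than that at the transition state of the methyl member, 0.96. O3-C7 and C9-C8 are about equally far along at the transition state of the methyl member. On the position along the path, the transition state is early in both members. The two members are about the same in the mean share of their change in bond order that the two forming bonds have made, the charge on C9, the charge on O3 and the charge on C7, all at the transition state. Turning to the atom that carries the group, the charge on C8 at the transition state of the methyl member, -0.07 e, is more positive than that at the transition state of the chloro member, -0.11 e.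

The products are `O=C1CCC[C@H:7]2[O:3][O:2][CH2:9][C@@:8]12Cl` and `C[C@:8]12[CH2:9][O:2][O:3][C@H:7]1CCCC2=O`, each with a new five-membered ring made of C7, C8, C9, O2 and O3. For the whole step, the reaction energy in electronic energy between the separate, relaxed molecules of the two sides at ωB97M-V/def2-TZVP//B3LYP-D3(BJ)/def2-SVP in the gas phase for the methyl member, -66.4 kcal/mol, is higher than that for the chloro member, -68.0 kcal/mol. One more look at the barriers comes from the method behind the geometries: the barrier in electronic energy above the separated molecules at B3LYP-D3(BJ)/def2-SVP in the gas phase for the methyl member, -7.7 kcal/mol, is higher than that for the chloro member, -9.3 kcal/mol.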